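How high is the barrier when this radical meets this alkene, and how long is the forming bond at the transition state?

Let us start with a forecaster who could see the structures and the bonds that change, and who could see no number from the calculation. The step is `c1(OC)ccc2c(c1)OC(=O)[C:3]([C@H]2CCCC)=[CH2:7].[CH2:6][N:5](C)C>>[C:3]1([CH2:7][CH2:6][N:5](C)C)[C@@H](CCCC)c2ccc(cc2OC1=O)OC`. The change drawn is an addition of a carbon radical to the methylene end of an alkene that bears a carbonyl group. C6 carries the unpaired electron and is bonded to N5. C7 is the methylene end of the alkene. C3 bears the carbonyl group of a cyclic ester, and the ring carbon beside it bears a butyl group. In the product, C7-C6 is a new bond, C7-C3 turns into a single bond, and the unpaired electron sits on C3.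

Now follow the forecaster's thinking. The forecaster reasoned that the nitrogen lone pair made the radical at C6 strongly nucleophilic. It judged the alkene electron-poor, and it reasoned that this polar match should lower the barrier. It argued that the aryl ester made the carbonyl somewhat more electron-withdrawing. The forecaster expected the loss of the nitrogen stabilisation to work against this match. Attack at C7 should be open, and the new radical on C3 should be delocalized into the carbonyl. The butyl group should add only a small penalty. The forecaster expected a clearly exothermic step, so the transition state should be early with a long forming bond. It pictured the two partners bound by dispersion and some polar attraction. It reasoned that the barrier would mainly reflect the loss of this binding. The transition state should lie close to the energy of the separated partners.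

A neural network potential named OrbMol v2 provided both energies and geometries. The scale is gas-phase electronic energy, from the complex of both partners.

How high, then, is the climb? The computed answer is a barrier of 2.5 kcal/mol. The blind forecast of 6.0 kcal/mol for the barrier lies 3.5 kcal/mol over the calculated value. Next comes a reaction energy of -21.8 kcal/mol, between the two end minima. A single arrangement and conformer of the partners was followed, and a lower one may exist.

Now look at the bonds, one at a time. The alkene bond appears with C7-C3 measuring 1.33 Å at the path's reactant end, C7-C3 at 1.35 Å in the transition state and C7-C3 at 1.48 Å in the path's last minimum. The bond to nitrogen appears with an N5-C6 separation of 1.37 Å at the path's start, N5-C6 at 1.36 Å at the saddle and N5-C6 at 1.44 Å at the path's product end. That leaves the new bond, with C7-C6 at 1.56 Å at the path's end and C7-C6 at 2.48 Å at the transition state. The forecast of 2.35 Å for C7-C6 is 0.13 Å shorter than the calculated value. The potential was built to copy ωB97M-V with def2-TZVPD.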